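`CS[C:3](=[S:1])[O:4][C@@H:7](C=O)[CH2:9]c1ccco1`

Note to self: read the groups off the drawing before anything else. C3 carries a methylthio group, a double bond to S1 and a single bond to O4. O4 links C3 to C7. C7 also bears an aldehyde group and one hydrogen, and it is bonded to C9. C9 carries the furan ring and two hydrogens, and H9 is the one that moves.

As drawn: `CS[C:3](=[S:1])[O:4][C@@H:7](C=O)[CH2:9]c1ccco1>>CS[C:3]([SH:1])=[O:4].O=C/[CH:7]=[CH:9]/c1ccco1`.

The step drawn here, read from left to right, is a Chugaev elimination.

Reading the drawing, H9-S1 forms, while H9-C9 and C7-O4 break. C9-C7 rises to a double bond, O4-C3 rises to a double bond and C3-S1 drops to a single bond. In the calculation the reacting atoms at the transition state form a ring of six atoms.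

The forecaster reasoned that a single cyclic transition state would carry all of this, with no intermediate. The forecaster argued that a strong carbon-hydrogen bond and a carbon-oxygen bond would have to loosen at once. The forecaster expected the furan ring to weaken the carbon-hydrogen bond on C9. Conjugation of the new double bond with the furan ring and the aldehyde carbonyl should lower the saddle. The forecaster reasoned that H9 would be acidic and that sulfur would be a soft acceptor with a long reach. The forecaster concluded that H9-C9 would change before H9-S1. The forecaster judged that the saddle would lie roughly midway, with a central transition state.

Now the calculation. What follows is electronic energy at B3LYP-D3(BJ)/def2-SVP in the gas phase, with each barrier counted from the minimum at the reactant end of the path, wherever nothing else is named. Bond orders are Wiberg bond orders in the IAO basis.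

Start with H9 between S1 and C9, and with C7-O4: 23% of the way along the stretch of the path in which the bonds change, the electronic energy at B3LYP-D3(BJ)/def2-SVP in the gas phase lies 29.7 kcal/mol above the minimum at the reactant end of the path; H9-S1 measures 2.08 Å (bond order 0.10), H9-C9 measures 1.12 Å (0.80), C7-O4 measures 1.74 Å (0.68).

Where does the transition state lie? The transition state is reached at 49% of the stretch of the path in which the bonds change. The blind forecast that the transition state would be central holds: judged by how far the bond changes have come at the transition state, 40% on average (under 40% early, over 60% late), the transition state is central; the per cent of the stretch says where it lies on the way, which is another measure.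

How high is this saddle? Its height comes out as a barrier of 42.5 kcal/mol in electronic energy above the minimum at the reactant end of the path at ωB97M-V/def2-TZVP//B3LYP-D3(BJ)/def2-SVP in the gas phase. On the path itself the calculation gives a barrier of 35.7 kcal/mol in electronic energy above the minimum at the reactant end of the path at B3LYP-D3(BJ)/def2-SVP in the gas phase. The blind forecast of 30.0 kcal/mol for the barrier in electronic energy above the minimum at the reactant end of the path at B3LYP-D3(BJ)/def2-SVP in the gas phase came out 5.7 kcal/mol too low.

Do the bonds change together or one after the other? C7-O4 reaches half of its change at 44% of the stretch of the path in which the bonds change, H9-C9 reaches half of its change at 57% of that stretch and H9-S1 reaches half of its change at 59% of that stretch. The blind forecast that H9-C9 would change before H9-S1 along the path stays open: the calculation does not settle it. The forecast that the path would run in one stage holds: the path runs in one stage.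

Back to H9 between S1 and C9, and to C7-O4, once more: 100% of the way along the stretch of the path in which the bonds change, the electronic energy at B3LYP-D3(BJ)/def2-SVP in the gas phase lies 12.9 kcal/mol above the minimum at the reactant end of the path; H9-S1 measures 1.35 Å (bond order 0.92), H9-C9 measures 2.00 Å (0.04), C7-O4 measures 2.30 Å (0.04).

The path goes on beyond the point at 100% of that stretch: the energy there is still 18.2 kcal/mol above the minimum at the product end of the path. The whole step has a reaction energy that comes to -5.3 kcal/mol in electronic energy between the minima at the two ends of the path at B3LYP-D3(BJ)/def2-SVP in the gas phase.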